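Seeing two ketenes, the forecaster reasoned that the step would begin as an attack of the terminal carbon of one on the central carbon of the other, with the oxygen closing onto the acyl carbon as the ring formed.

As drawn, from left to right, this step is a [2+2] cycloaddition of two ketenes to a 4-alkylidene beta-lactone (the diketene type).

Partner A is `CC(C)[CH:2]=[C:1]=O`, which bears C1 and C2, and partner B is `[O:5]=[C:9]=CC(F)(F)F`, which bears O5 and C9.

The isopropyl group is bonded to C2, and C1 is the central carbon of partner A. In partner B, C9 is the central carbon, O5 is its oxygen, and the trifluoromethyl group stands on the neighbouring carbon. Neither partner carries a formal charge, and every atom of both ends up in the product. The drawn product is a four-membered ring bearing an exocyclic carbon-carbon double bond. Read round that ring, the atoms are C2, C1, O5 and C9. C2-C9 and C1-O5 are the new bonds, while C2-C1 and C9-O5 each drop to a single bond.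

The forecaster reasoned that the isopropyl group would make C2 the nucleophilic end of partner A. It reasoned that the trifluoromethyl group would make C9 a stronger electrophile than in a simple alkyl ketene. The forecaster expected C2-C9 to be the shorter forming bond at the transition state, and it expected C1-O5 to remain long and largely electrostatic. The forecaster concluded that the transition state would be central. It expected the polarized approach to ease the barrier. It also expected the closing of the lactone ring and a persisting entropic cost to work against that ease.

How high is the climb to the saddle point? Barriers are counted from the complex of the two partners; unless something else is named they are given in free energy (low modes after Grimme, 1 M), in the gas phase, at ωB97M-V/def2-TZVP//B3LYP-D3(BJ)/def2-SVP. The calculation gives an 8.4 kcal/mol barrier in electronic energy above the separated molecules at B3LYP-D3(BJ)/def2-SVP in the gas phase. The main figure of this case is a 17.3 kcal/mol barrier in free energy (low modes after Grimme, 1 M) above the complex of the two partners at ωB97M-V/def2-TZVP//B3LYP-D3(BJ)/def2-SVP in the gas phase. The blind forecast of 24.0 kcal/mol for the barrier in free energy (low modes after Grimme, 1 M) above the complex of the two partners at ωB97M-V/def2-TZVP//B3LYP-D3(BJ)/def2-SVP in the gas phase lies 6.7 kcal/mol over the calculated value. Past the saddle point, the path ends with a -20.4 kcal/mol reaction energy in free energy (low modes after Grimme, 1 M) between the minima at the two ends of the path at ωB97M-V/def2-TZVP//B3LYP-D3(BJ)/def2-SVP in the gas phase.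

Next comes the geometry of the saddle point itself. With a C2-C9 distance of 1.52 Å at the product end of the path as reference, the optimised structure has a C2-C9 distance of 1.61 Å at the transition state. The forecast of 2.08 Å for C2-C9 is 0.47 Å longer than the calculated value. Beside a C1-O5 distance of 1.40 Å at the product end of the path stands a C1-O5 distance of 2.36 Å at the transition state. The forecast of 2.45 Å for C1-O5 is 0.09 Å longer than the calculated value and counts as a hit.

Two further descriptions of the saddle point remain, one by charge and one by bond order. Charges are IAO charges and bond orders are Wiberg bond orders in the IAO basis, at B3LYP-D3(BJ)/def2-SVP. Charge passes between the molecules on the way up: partner A has given up 0.58 e of charge at the transition state, and partner B has taken up 0.58 e of charge at the transition state. The charge on the terminal carbon of partner A runs from -0.36 e on C2 at the reactant end of the path to -0.20 e on C2 at the transition state. The charge on the central carbon of partner B runs from 0.47 e on C9 at the reactant end of the path to 0.30 e on C9 at the transition state. On the oxygen of partner B it runs from -0.24 e on O5 at the reactant end of the path to -0.53 e on O5 at the transition state.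

The frontier orbitals of the two molecules come next. Partner A has the HOMO of partner A at -6.2 eV at B3LYP-D3(BJ)/def2-SVP and the LUMO of partner A at -1.0 eV at B3LYP-D3(BJ)/def2-SVP. For partner B the frontier orbitals are the HOMO of partner B at -7.6 eV at B3LYP-D3(BJ)/def2-SVP and the LUMO of partner B at -2.0 eV at B3LYP-D3(BJ)/def2-SVP. Paired across the two molecules, these orbitals make two gaps: the gap from the HOMO of partner B to the LUMO of partner A at B3LYP-D3(BJ)/def2-SVP, 6.6 eV, is larger than the gap from the HOMO of partner A to the LUMO of partner B at B3LYP-D3(BJ)/def2-SVP, 4.2 eV.

Reaching the saddle point costs each molecule energy in its own shape: the electronic distortion energy of partner B at B3LYP-D3(BJ)/def2-SVP in the gas phase, 37.6 kcal/mol, is larger than that of partner A, 16.1 kcal/mol. Against that cost stands an electronic interaction energy of -45.4 kcal/mol between the two distorted partners at the transition state at B3LYP-D3(BJ)/def2-SVP in the gas phase.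

The remaining question is how far the bonds have come. The two forming bonds show a C2-C9 bond order of 0.78 at the transition state and a C1-O5 bond order of 0.14. The two bonds drawn double in the partners carry a C2-C1 bond order of 1.16 and a C9-O5 bond order of 1.45. C2-C9 has made 78% of its change in bond order, and C1-O5 has made 14% of its change in bond order. On average the two forming bonds stand at 46% of their change in bond order. The blind forecast that the transition state would be central holds: this is a central transition state.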